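`N#C[C:1]1=[C:11](C#N)[C@:9]2(c3ccc(Cl)cc3)[CH:4]=[CH:5][C@H:7]1[CH2:8][CH2:6]2`

Which bonds have to be broken here, and which have to be made? Keep your eye on C9-C6 and C7-C8 as you read the labelled reaction: `N#C[C:1]1=[C:11](C#N)[C@:9]2(c3ccc(Cl)cc3)[CH:4]=[CH:5][C@H:7]1[CH2:8][CH2:6]2>>N#C[c:1]1[c:11](C#N)[c:9](-c2ccc(Cl)cc2)[cH:4][cH:5][cH:7]1.[CH2:8]=[CH2:6]`. The step drawn here, read from left to right, is a retro-Diels-Alder loss of an alkene from a bicyclooctadiene to an arene.

What is the reactant? It is a bicyclic ring system with two bridgehead carbons, C9 and C7, joined by three bridges of two carbons each. One bridge is C11 and C1, linked by a double bond, and each of these two atoms bears a cyano group. The second bridge is C4 and C5, also linked by a double bond, and each of these bears one hydrogen. The third bridge is C6 and C8, two methylene carbons linked by a single bond. What sits at the bridgeheads? C9 bears a para-chlorophenyl group and no hydrogen, and C7 bears one hydrogen. C6 is attached to C9, and C8 is attached to C7.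

Now the changes. C9-C6 breaks, and C7-C8 breaks. No new bond forms between atoms that were apart: every other change is one of bond order between atoms already joined. C8-C6 rises to a double bond, and that pair leaves as ethene, `C=C`. In the six-membered ring of C9, C11, C1, C7, C5 and C4, C9-C11, C9-C4, C1-C7 and C7-C5 gain double-bond character, while C11-C1 and C5-C4 give up double-bond character. What comes out is the new benzene ring of `N#C[c:1]1[cH:7][cH:5][cH:4][c:9](-c2ccc(Cl)cc2)[c:11]1C#N`: C1 and C11 bear the cyano groups, C9 bears the para-chlorophenyl group, and C4, C5 and C7 bear one hydrogen each.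

Geometries from B3LYP-D3(BJ)/def2-SVP; on them electronic energies in the gas phase, barriers from the reactant at its lowest located minimum. -2.5 kcal/mol: by so much this step's barrier moves from B3LYP-D3(BJ)/def2-SVP, 28.2 kcal/mol, to B3LYP-D3(BJ)/def2-TZVP, 25.7 kcal/mol. Over 78 steps of the class, computed alike, that change has a median of -2.5 kcal/mol; its middle eight tenths run from -2.8 kcal/mol to -2.1 kcal/mol: this step lies inside that span. A next step of this class computed alike: its barrier at B3LYP-D3(BJ)/def2-SVP plus the class's median, give or take 0.4 kcal/mol, is what to expect at B3LYP-D3(BJ)/def2-TZVP: it held in eight of ten or more of these steps. On this step itself 28.2 kcal/mol with the median added gives 25.7 kcal/mol, 0.0 kcal/mol from the 25.7 kcal/mol at B3LYP-D3(BJ)/def2-TZVP: within that allowance. B3LYP-D3(BJ)/def2-TZVP puts this step's barrier too low: on the same geometries ωB97M-V/def2-TZVP gives 35.0 kcal/mol.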